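The question is which bonds change when `[BH3-][NH3+]` meets `COc1cccc(C(=O)C(F)(F)F)c1`, and how high the barrier of that step is.

In `[BH3-:7][NH3+:8]`, boron B7 bears three hydrogens, H7 among them, and nitrogen N8 bears three, H8 among them; a single bond joins B7 to N8, with a formal negative charge on boron and a formal positive charge on nitrogen. In `COc1cccc([C:4](C(F)(F)F)=[O:6])c1`, carbon C4 is doubly bonded to oxygen O6 and singly bonded to two further carbons: that of a trifluoromethyl group and one of a benzene ring. That six-membered ring also carries a methoxy group, meta to the ring carbon that bears C4.

Written as a whole, the step is `[BH3-:7][NH3+:8].COc1cccc([C:4](C(F)(F)F)=[O:6])c1>>[BH2:7][NH2:8].COc1cccc([C@@H:4](C(F)(F)F)[OH:6])c1`. As drawn, from left to right, this step is a transfer of two hydrogens from an amine borane to a carbonyl group.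

The two hydrogens come from neighbouring atoms of the amine borane, one from boron and one from nitrogen, and they end on the two atoms of the carbonyl group. The hydrogen on boron passes to carbon: the B7-H7 bond breaks and the H7-C4 bond forms. The hydrogen on nitrogen passes to oxygen: the H8-N8 bond breaks and the H8-O6 bond forms. C4-O6 drops to a single bond. The methoxy group, the trifluoromethyl group and the benzene ring take no part in the bonds that change.

New in `COc1cccc([C@H:4]([OH:6])C(F)(F)F)c1` are a hydroxyl group at O6 and a hydrogen at C4, which now bears four single bonds and is drawn as a stereocentre. B7 and N8 in `BN` each bear two hydrogens, and both atoms are drawn uncharged.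

Electronic energies in the gas phase, barriers from the complex of the two partners; both levels on geometries from B3LYP-D3(BJ)/def2-SVP. A complex of the two molecules lies 11.6 kcal/mol below them at B3LYP-D3(BJ)/def2-SVP, and the saddle point 3.0 kcal/mol below them: counted from the separated molecules the barrier would be negative, so the barriers here count from the complex. Keep basis-set superposition in mind: with a double-zeta basis, partners that sit close use each other's basis functions, so the complex and the saddle point both come out a few kcal/mol too low relative to the separated molecules. 8.6 kcal/mol at B3LYP-D3(BJ)/def2-SVP, 10.5 kcal/mol at B3LYP-D3(BJ)/def2-TZVP: this step's barrier moves by +1.9 kcal/mol between the two. Of its class 155 steps are computed alike: for them that move has a median of +1.4 kcal/mol, and eight of ten lie between +0.7 kcal/mol and +1.9 kcal/mol: this step lies at the upper edge of that span. What to allow for on a next step of this class computed alike: 0.7 kcal/mol around the barrier at B3LYP-D3(BJ)/def2-SVP with the class's median added, as in eight of ten or more of these steps. This step's own sum, 10.0 kcal/mol, misses its barrier at B3LYP-D3(BJ)/def2-TZVP by 0.5 kcal/mol: within the allowance; without the median added the miss is 1.9 kcal/mol; this step is itself among the 155 steps counted.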